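The phenoxy member: `c1ccc(O[C:9]2=[CH:4][CH2:1][S:2][CH:6]=[CH:8]2)cc1>>c1ccc(O/[C:9](=[CH:8]/[CH:6]=[S:2])[CH:4]=[CH2:1])cc1`. The hydrogen member: `[CH:9]1=[CH:4][CH2:1][S:2][CH:6]=[CH:8]1>>[CH:9](/[CH:4]=[CH2:1])=[CH:8]/[CH:6]=[S:2]`. The two reactions shown share their class: either one, taken from left to right as drawn, is a six-electron ring opening of a 2H-thiopyran, in which the bond from sulfur to the saturated ring carbon breaks, to an open-chain thiocarbonyl compound with a cis middle double bond.

The phenoxy member and the hydrogen member share one skeleton of labelled atoms and one set of bond changes. On the left-hand side of each stands a six-membered ring of C1, C4, C9, C8, C6 and S2, in which the saturated carbon C1 is bonded to sulfur, with double bonds at C4-C9 and C8-C6. On the right-hand side of each stands an open chain running C1, C4, C9, C8, C6, S2, with a methylene end at C1 and a thiocarbonyl end at S2. The S2-C1 bond breaks. C4-C9 drops to a single bond, and C8-C6 drops to a single bond. C1-C4 rises to a double bond, C9-C8 rises to a double bond, and S2-C6 rises to a double bond. The one group that differs stands on C9: the phenoxy member carries a phenoxy group there, bonded through its oxygen, and the hydrogen member carries a hydrogen. On the left-hand side this group sits on an end of the double bond C4-C9, on the right-hand side on an end of the double bond C9-C8. On both sides C9 lies two bonds from C1; in the ring it lies three bonds from S2.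

Structures are not part of the comparison: reactants and products are those of B3LYP-D3(BJ)/def2-SVP, and so are the harmonic frequencies; one definition serves both members: right-hand side less left-hand side, taken between the reactant and the product, each at its lowest located minimum; a difference of 1.0 kcal/mol or less is too close to call; above that, the lower reaction energy is the more negative or less positive one; the level B3LYP-D3(BJ)/def2-SVP and the gas phase are common to the four reaction energies; free energy is meant at 298.15 K, with each molecule as an ideal gas at 1 atm. The phenoxy member has a reaction energy of 10.7 kcal/mol in electronic energy, the hydrogen member one of 12.9 kcal/mol, so that the phenoxy member lies 2.2 kcal/mol lower. In free energy the reaction energy of the phenoxy member is 8.2 kcal/mol and that of the hydrogen member 10.7 kcal/mol; the difference comes to 2.5 kcal/mol, and the lower value belongs to the phenoxy member. The difference, the hydrogen member's reaction energy less the phenoxy member's, is what a formal exchange would cost or give: the hydrogen member's reaction forwards together with the phenoxy member's backwards. The shifts from electronic energy to free energy are -2.5 kcal/mol (the phenoxy member) and -2.2 kcal/mol (the hydrogen member): the difference goes from +2.2 kcal/mol to +2.5 kcal/mol, a change of 0.3 kcal/mol. The count for this class covers 222 pairs built from 205 reactions: this change of the kind of energy shifts a reaction energy by 2.8 kcal/mol and the difference within a pair by 0.3 kcal/mol, median sizes; in eight pairs out of ten the difference changes by at most 0.6 kcal/mol; for the 181 pairs that can be ranked in electronic energy, the ranking in free energy is the same in 171, reversed in none and too close to call in 10; this pair is one of the pairs counted for the class. If a further pair from the class is to be judged, take the difference in free energy to be its value in electronic energy: within 0.6 kcal/mol of that value eight times out of ten; the lower member stays the lower in 171 of 181 pairs that can be ranked; a difference changes by 0.3 kcal/mol in the median, a reaction energy on its own shifts by 2.8 kcal/mol: at least twice as much; agreement between the two settings is counted; the accuracy of the harmonic treatment is a separate matter. Carried over unchanged, this pair's difference would be off by 0.3 kcal/mol, within the 0.6 kcal/mol allowed; and the phenoxy member keeps the lower reaction energy from electronic energy to free energy.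

How often such an estimate holds was counted on some computed cases of the class; for further cases it may hold less often.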